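`[H]/[O+]=C(/O)[C@H:1]1[C-:3]=[C:4]1C`

Student: What happens, bond by bond, when this small ring opens to the alkyne, and how high is the climb?

Begin with the one bond that has to be broken, C1-C4; as drawn, nothing new has to be made. The whole change is `[H]/[O+]=C(/O)[C@H:1]1[C-:3]=[C:4]1C>>C[C:4]#[C:3][CH:1]=C(O)O`. In the reactant `[H]/[O+]=C(/O)[C@H:1]1[C-:3]=[C:4]1C` three carbon atoms make up a ring. C1 bears a hydrogen atom and the protonated acid group, C3 bears the formal negative charge, and C4 bears the methyl group and is drawn with a double bond to C3. In the product `C[C:4]#[C:3][CH:1]=C(O)O` the ring is gone and the carbon atoms stand in a chain. C4 is drawn with a triple bond to C3, C3 holds on to C1, and C1 is drawn with a double bond to the carbon atom that carries the two hydroxyl groups. The formal charges of the reactant have gone as well. The reacting atoms at the saddle point are C1, C3 and C4, a ring of three atoms.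

That leaves several things to ask. How long is C1-C4 at different places on the way? Where on the path does the transition state lie? How high is the barrier? Does the change run in one sweep or in parts?

Two conventions come ahead of any number. For everything said about the bonds, the bond orders are of Wiberg's kind, in the IAO basis and the charges are IAO charges. For the energies, barriers are counted from the minimum at the reactant end of the path; unless something else is named they are given in electronic energy, in the gas phase, at B3LYP-D3(BJ)/def2-SVP.

Now walk the path from the reactant end and keep your eye on the distance between C1 and C4, the ring bond opposite C3. At the opening of the walk, 3% into the stretch of the path in which the bonds change, the electronic energy at B3LYP-D3(BJ)/def2-SVP in the gas phase stands at 0.4 kcal/mol above the minimum at the reactant end of the path; C1-C4 is 1.54 Å long (bond order 0.80).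

The next thing to look for is the top. In the calculation, the transition state comes at 62% of the stretch of the path in which the bonds change, and judged by how far the bond changes have come, the transition state is central. For the breaking bond itself, C1-C4 is half changed at 55% of the stretch of the path in which the bonds change. On the shape of the whole walk, the path runs in two stages through a single transition state, with no minimum between them.

How high is that top? The path's own answer is a barrier of 6.7 kcal/mol in electronic energy above the minimum at the reactant end of the path at B3LYP-D3(BJ)/def2-SVP in the gas phase. A second energy evaluation on the same geometries yields a barrier of 7.3 kcal/mol in electronic energy above the minimum at the reactant end of the path at ωB97M-V/def2-TZVP//B3LYP-D3(BJ)/def2-SVP in the gas phase.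

Last, step beyond the top toward the open chain and look once again at the gap between the carbon atom with the methyl group and the carbon atom with the acid group: 75% into the stretch of the path in which the bonds change, the electronic energy at B3LYP-D3(BJ)/def2-SVP in the gas phase stands at 5.4 kcal/mol above the minimum at the reactant end of the path; C1-C4 is 2.03 Å long (bond order 0.23).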